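The forecaster thought first of a shift of a carbon substituent over a three-carbon unsaturated frame. We can put the reaction on the whiteboard as `[H]/N=[C:5](/[C:1](N)=[CH:6]\C)[CH2:4]O>>C[CH:6]([C:1](N)=[C:5]=N)[CH2:4]O` and read the same bonds off it ourselves. In the reactant `[H]/N=[C:5](/[C:1](N)=[CH:6]\C)[CH2:4]O` the hydroxymethyl carbon C4 is bonded to the imine carbon C5. In the product `C[CH:6]([C:1](N)=[C:5]=N)[CH2:4]O` it is bonded to C6, which bears the methyl group. So C4-C5 breaks and C4-C6 forms. C1, the carbon that bears the amino group, stands between C5 and C6, so the four reacting atoms make a ring of four at the saddle point.

Now the reasoning toward a barrier. The forecaster reasoned that the migrating carbon would have to bridge both termini at once through a single orbital. It reasoned that the four carbons would be forced into a compact, puckered arrangement. The forecaster judged that a plain saturated carbon would bring nothing cation-like or anion-like to ease this, and that the hydroxyl group on it should give scant help. The amino group and the imine nitrogen were expected to take up some charge as the old bond gives, but the forecaster thought that this aid would be limited. From all this it expected a high barrier.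

Next the look of the transition state. The forecaster argued that the cumulated product would have given up the conjugation of the reactant, so the step should cost energy. It inferred that the transition state should therefore lie toward the product side. The breaking bond was expected to be stretched, and the forming bond was expected to be somewhat shorter than it.

Let us set the geometry beside that. At the saddle point the calculation gives 2.50 Å for C4-C6 and 2.39 Å for C4-C5 at the transition state. So the guess that the forming bond would be the shorter of the two does not hold. For how much bonding stands behind these lengths we need a convention: bond orders are Wiberg bond orders in the IAO basis and charges are IAO charges, at B3LYP-D3(BJ)/def2-SVP on the data set's geometries. The calculation then gives a C4-C6 bond order of 0.35 at the transition state and a C4-C5 bond order of 0.33. On each bond's share of its change: C4-C6 stands at 35% of its change in bond order, and C4-C5 stands at 66% of its change in bond order. Over both bonds, the two forming and breaking bonds have made 51% of their change in bond order on average. In the frame the calculation gives a C5-C1 bond order of 1.36 and a C1-C6 bond order of 1.31.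

Now we need energies, and for these the level is B3LYP-D3/TZVP in the gas phase and the energies are given in electronic energy, unless something else is named; a barrier is counted from the reactant as the data set optimised it on its own. Bond orders and charges are ours, at B3LYP-D3(BJ)/def2-SVP on the geometries of the RGD1 data set; the energies are that set's own, at B3LYP-D3/TZVP; the set assigned the saddle point to this reaction with a trained classifier, and it reports no path followed from it at a DFT level. The calculation gives a barrier of 91.8 kcal/mol in electronic energy at B3LYP-D3/TZVP in the gas phase (above the reactant as the data set optimised it on its own). Between the two sides it gives a 16.7 kcal/mol reaction energy in electronic energy at B3LYP-D3/TZVP in the gas phase (between the molecules of the two sides, each as the data set optimised it on its own). For the way back it gives a reverse barrier in electronic energy at B3LYP-D3/TZVP in the gas phase (above the product as the data set optimised it on its own) that comes to 75.0 kcal/mol.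

We go through the items one by one. On the barrier: the blind forecast of 52.0 kcal/mol for the barrier in electronic energy at B3LYP-D3/TZVP in the gas phase (above the reactant as the data set optimised it on its own) lies 39.8 kcal/mol under the calculated value. On the forming bond: the blind forecast of 2.05 Å for C4-C6 at the transition state is 0.45 Å shorter than the calculated value. On the breaking bond: the forecast of 2.15 Å for C4-C5 is 0.24 Å shorter than the calculated value. On the position of the saddle point: the blind forecast that the transition state would be late does not hold: the transition state is central.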